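`CC[C@H:5]1[S:8][CH:4]=[C:6]1C`

An ethyl group and a hydrogen sit on C5, the ring carbon bonded to S8. A methyl group sits on C6 and a hydrogen on C4, the two carbons of the ring's double bond. The four atoms C5, S8, C4 and C6 make up the ring of `CC[C@H:5]1[S:8][CH:4]=[C:6]1C`, and C5 is its stereocentre.

What happens to this ring? The reaction as drawn is `CC[C@H:5]1[S:8][CH:4]=[C:6]1C>>CC/[CH:5]=[C:6](\C)[CH:4]=[S:8]`. As drawn, from left to right, this step is a four-electron ring opening of a 2H-thiete.

Which bonds change? S8-C5 breaks. C4-C6 drops to a single bond, C6-C5 rises to a double bond, and S8-C4 rises to a double bond.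

What is the product? It is the open-chain thioaldehyde `CC/[CH:5]=[C:6](\C)[CH:4]=[S:8]`. S8 now ends the chain, bonded to C4 alone, and C5 is now an alkene carbon.

Barriers from the reactant at its lowest located minimum, in electronic energy, in the gas phase, on geometries optimised at B3LYP-D3(BJ)/def2-SVP. At B3LYP-D3(BJ)/def2-SVP this step's barrier is 23.1 kcal/mol, at ωB97M-V/def2-TZVP 28.9 kcal/mol: a move by +5.8 kcal/mol. The moves of 106 steps computed alike in its class have the median +6.3 kcal/mol; the middle eight tenths reach from +5.5 kcal/mol to +7.8 kcal/mol: this step lies inside that span. The ωB97M-V/def2-TZVP barrier of a next step computed alike is estimated from its B3LYP-D3(BJ)/def2-SVP barrier by adding the class's median, and 1.5 kcal/mol is the allowance: for eight of ten or more of the counted steps the allowance was enough. Taken as it is, this step's barrier at B3LYP-D3(BJ)/def2-SVP misses the one at ωB97M-V/def2-TZVP by 5.8 kcal/mol; after the median is added the sum, 29.4 kcal/mol, stands 0.5 kcal/mol away, within the allowance. This step is one of the 106 steps counted.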